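The forecaster could see the structures and which bonds change, and it could see no number of the calculation. The drawing is this: `C=C[C:1]#[N+:9][O-:6].CCO[C:8]#[CH:7]>>C=C[c:1]1[n:9][o:6][cH:7][c:8]1OCC`.

The step drawn here, read from left to right, is a 1,3-dipolar cycloaddition of a nitrile oxide to an alkyne.

Partner A is `C=C[C:1]#[N+:9][O-:6]`, which bears C1, O6 and N9, and partner B is `[CH:7]#[C:8]OCC`, which bears C7 and C8. On the drawing, C1 carries the vinyl group and is triply bonded to N9, and N9 bears O6. In partner B, C8 carries the ethoxy group and C7 is the terminal carbon with its hydrogen. C1-C8 and O6-C7 form, so a ring of five atoms closes: C1, N9, O6, C7 and C8. The carbon-nitrogen triple bond of partner A and the carbon-carbon triple bond of partner B both end up inside that ring.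

How high should the barrier be? The forecaster reasoned that the ethoxy group on C8 would polarise the triple bond. It reasoned that C7 should be the nucleophilic end of the alkyne, and that C8 should be the electrophilic one. On the other partner, the forecaster expected C1 to be the electrophilic end and O6 the nucleophilic end. The forecaster concluded that pairing C1 with C8 would be the electronically less natural match, and that this mismatch should push the barrier up a little.

What should the forming bonds measure at the saddle point? The forecaster expected C1-C8 to be the shorter of the two forming distances. It reasoned that an alkyne partner should keep both distances fairly long.

And what should the transition state look like? The forecaster reasoned that ring formation should release so much free energy that the transition state would sit before the midpoint of bond formation. It reasoned that the height of the barrier should keep the saddle point from being truly early. The forecaster concluded that the transition state would be central.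

Now the calculation. Does the path pause at an intermediate on the way to the ring? The path runs in one stage, with a saddle point that shows a single imaginary frequency of 442i cm-1. In the motion of that mode, of the stretching of the two forming bonds in the imaginary mode, C1-C8 makes up 72%.

How long are the forming bonds at that point? The optimised structure has a C1-C8 distance of 2.19 Å at the transition state. The forecast of 2.18 Å for C1-C8 came out 0.01 Å too short, which counts as a hit. On the oxygen side, the same structure has an O6-C7 distance of 2.39 Å. The forecast of 2.40 Å for O6-C7 came out 0.01 Å too long, which counts as a hit. For scale, the product end of the path carries a C1-C8 distance of 1.44 Å at the product end of the path and an O6-C7 distance of 1.35 Å.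

Distances are one measure of the saddle point, and bonding is another. Charges are IAO charges and bond orders are Wiberg bond orders in the IAO basis, at B3LYP-D3(BJ)/def2-SVP. How far have the forming bonds come? The computed structure shows a bond order of 0.26 for C1-C8 at the transition state and a bond order of 0.20 for O6-C7. The bonds around them stand at a bond order of 1.44 for N9-O6, a bond order of 2.06 for C1-N9 and a bond order of 2.49 for C8-C7. The same point has a synchronicity of 0.88 at the transition state. C1-C8 has covered 22% of the way to its product bond order at the transition state, and O6-C7 has covered 18% of the way to its product bond order. The two forming bonds have made 20% of their change in bond order on average. The blind forecast that the transition state would be central does not hold: the saddle point is early.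

What remains is the energy of the step. Unless something else is named, barriers are counted from the separated molecules and given in free energy (low modes after Grimme, 1 atm), in the gas phase, at ωB97M-V/def2-TZVP//B3LYP-D3(BJ)/def2-SVP. Over the whole step, the calculation arrives at a reaction energy that comes to -68.7 kcal/mol in free energy (low modes after Grimme, 1 atm) between the separate, relaxed molecules of the two sides at ωB97M-V/def2-TZVP//B3LYP-D3(BJ)/def2-SVP in the gas phase. For the separated partners, the gap from the HOMO of partner B to the LUMO of partner A at B3LYP-D3(BJ)/def2-SVP, 5.0 eV, is smaller than the gap from the HOMO of partner A to the LUMO of partner B at B3LYP-D3(BJ)/def2-SVP, 8.1 eV. The electronic climb comes apart into distortion and interaction: the 17.3 kcal/mol of electronic energy to distort partner A, the 7.4 kcal/mol of electronic energy to distort partner B and the electronic interaction energy of -13.3 kcal/mol between them add up to the barrier of 11.4 kcal/mol in electronic energy above the separated molecules at B3LYP-D3(BJ)/def2-SVP in the gas phase. In free energy, the step carries a 29.4 kcal/mol barrier in free energy (low modes after Grimme, 1 atm) above the separated molecules at ωB97M-V/def2-TZVP//B3LYP-D3(BJ)/def2-SVP in the gas phase. The blind forecast of 23.0 kcal/mol for the barrier in free energy (low modes after Grimme, 1 atm) above the separated molecules at ωB97M-V/def2-TZVP//B3LYP-D3(BJ)/def2-SVP in the gas phase came out 6.4 kcal/mol too low.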